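`C[CH:3]([CH3:2])[CH2:7]C(N)[CH:4]=[O:1]`

Read the groups off the drawing. C4 is an aldehyde carbon with O1 as its oxygen, and the carbon next to C4 carries the amino group. That same carbon is bonded to C7, a methylene. C7 is bonded to C3, which bears a plain methyl group and the methyl carbon C2, and H2 is one of the hydrogens on C2. The step as drawn: `C[CH:3]([CH3:2])[CH2:7]C(N)[CH:4]=[O:1]>>NC1[CH:4]([OH:1])[CH2:7]1.C[CH:3]=[CH2:2]`. Two bonds form, C7-C4 and O1-H2. Two bonds break, C3-C7 and C2-H2. C3-C2 rises to a double bond and C4-O1 drops to a single bond. The drawn products are a three-membered ring carrying amino and hydroxyl groups, and propene. H2, C2, C3, C7, C4 and O1 make up the six-membered ring of the transition state.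

The forecaster argued that the cost would lie in stretching C2-H2, cutting C3-C7 and converting the carbonyl double bond, and it expected little net gain from the new ring and the new double bond. The forecaster reasoned that the step would be clearly uphill, so the transition state should sit late. It reasoned that C7 would need little motion to reach C4, so C3-C7 should lengthen ahead of the closure at C7-C4. The forecaster pictured one saddle with a path running in two stages. The forecaster judged the barrier from the number of strong bonds that would have to reorganize.

Conventions for the rest: energies are given in electronic energy at B3LYP-D3(BJ)/def2-SVP in the gas phase, unless something else is named, and a barrier is counted from the minimum at the reactant end of the path. Charges are IAO charges and bond orders are Wiberg bond orders in the IAO basis.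

Now look at C7 and H2. 26% into the stretch of the path in which the bonds change, the electronic energy at B3LYP-D3(BJ)/def2-SVP in the gas phase stands at 54.9 kcal/mol above the minimum at the reactant end of the path; C7-C4 is 2.13 Å long (bond order 0.13), O1-H2 is 1.78 Å long (0.05), C3-C7 is 2.06 Å long (0.83), C2-H2 is 1.10 Å long (0.89).

Where does the transition state lie? The transition state lies at 68% of the stretch of the path in which the bonds change. The blind forecast that the transition state would be late does not hold: the four forming and breaking bonds have made 52% of their change in bond order at the transition state, on average: by that measure (under 40% early, over 60% late) it is central; where it lies on the way, in per cent of the stretch, is another measure. Around H2, C2-H2 and O1-H2 are about equally far along at the transition state. Turning to O1, at the transition state, C7-C4 is further along than O1-H2.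

How high is the saddle? Computed, the climb is a barrier in electronic energy above the minimum at the reactant end of the path at ωB97M-V/def2-TZVP//B3LYP-D3(BJ)/def2-SVP in the gas phase that comes to 85.8 kcal/mol. Its companion on the path itself is a barrier in electronic energy above the minimum at the reactant end of the path at B3LYP-D3(BJ)/def2-SVP in the gas phase that comes to 80.5 kcal/mol. The blind forecast of 70.0 kcal/mol for the barrier in electronic energy above the minimum at the reactant end of the path at B3LYP-D3(BJ)/def2-SVP in the gas phase came out 10.5 kcal/mol too low.

Do the bonds change together or one after the other? The blind forecast that the path would run in two stages does not hold: along the path the bonds change in one stage. On the timing of C3-C7 and C7-C4, the forecast that C3-C7 would change before C7-C4 along the path stays open: the calculation does not settle it.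

Back to C7 and H2 on the far side of the saddle. 99% into the stretch of the path in which the bonds change, the electronic energy at B3LYP-D3(BJ)/def2-SVP in the gas phase stands at 55.7 kcal/mol above the minimum at the reactant end of the path; C7-C4 is 1.58 Å long (bond order 0.91), O1-H2 is 0.98 Å long (0.77), C3-C7 is 2.54 Å long (0.04), C2-H2 is 1.76 Å long (0.09). The point at 99% of that stretch is not the path's end: its energy stands 15.3 kcal/mol above the minimum at the product end of the path. The step as a whole carries a 40.4 kcal/mol reaction energy in electronic energy between the minima at the two ends of the path at B3LYP-D3(BJ)/def2-SVP in the gas phase.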